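Question: for the addition of `Br[C:2]#[N+:7][O-:9]` to `O=C1CCC[C:1](Cl)=[CH:3]1`, trace the course of the reaction from reactants to `O=C1CCC[C@@:1]2(Cl)[C:2](Br)=[N:7][O:9][C@@H:3]12`, and state where the transition state lies and how high it is.

Answer. At the reactant end there are two separate molecules. In the three-atom unit, C2 carries the bromine and is drawn with a triple bond to N7, which holds a formal positive charge; O9, bonded to N7, holds the formal negative charge. In the other molecule, a six-membered ring contains a ketone and the C1-C3 double bond. C1 carries the chlorine, and C3, which carries one hydrogen, is the carbon next to the carbonyl group.

Reading the product against these structures gives the bonds that change. C2-C1 forms and O9-C3 forms, so a new five-membered ring is fused onto the six-membered one. C2-N7 drops to a double bond, and C1-C3 drops to a single bond. The reacting atoms form a ring of five atoms at the transition state.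

Three questions are open. Do the changes run in one stage or in several? Where on the path does the transition state lie? How high is it?

Two conventions come before any number. For the bonds, bond orders are Wiberg bond orders in the IAO basis. For the energies, energies are given in electronic energy at B3LYP-D3(BJ)/def2-SVP in the gas phase, unless something else is named, and a barrier is counted from the complex of the two partners.

On the shape of the path, along the path the bonds change in one stage.

The things to look at on the way up are the two gaps between the molecules, from C2 to C1 and from O9 to C3. In the calculation, 26% into the stretch of the path in which the bonds change, the electronic energy at B3LYP-D3(BJ)/def2-SVP in the gas phase stands at 19.2 kcal/mol above the complex of the two partners; C2-C1 is 2.26 Å long (bond order 0.24), O9-C3 is 2.35 Å long (0.16).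

Next comes the position of the saddle point. According to the computed path, the transition state lies at 33% of the stretch of the path in which the bonds change. Moreover, judged by how far the bond changes have come, the transition state is early.

How do the two new bonds progress along the stretch? For the carbon-carbon contact, C2-C1 reaches half of its change at 44% of the stretch of the path in which the bonds change. For the oxygen-carbon contact, O9-C3 reaches half of its change at 55% of that stretch.

Beyond the saddle point, the same two distances and the energy relative to the starting complex are again what to inspect. On the product side, 76% into the stretch of the path in which the bonds change, the electronic energy at B3LYP-D3(BJ)/def2-SVP in the gas phase stands at 3.1 kcal/mol below the complex of the two partners; C2-C1 is 1.66 Å long (bond order 0.87), O9-C3 is 1.92 Å long (0.65).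

What remains is the height of the saddle point itself. The optimised transition state corresponds to a barrier of 19.7 kcal/mol in electronic energy above the complex of the two partners at B3LYP-D3(BJ)/def2-SVP in the gas phase. A single-point energy on the same geometries yields a barrier of 22.5 kcal/mol in electronic energy above the complex of the two partners at ωB97M-V/def2-TZVP//B3LYP-D3(BJ)/def2-SVP in the gas phase.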